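Let us put the step on the board before anyone says a word about it: `C[C:6]#[N+:4][S-:1].CC(=O)c1ccc([C:2]#[CH:7])cc1>>CC(=O)c1ccc(-[c:2]2[s:1][n:4][c:6](C)[cH:7]2)cc1`. Seeing these structures, the forecaster pictured the three-atom dipole of S1, N4 and C6 adding across the alkyne carbons C2 and C7.

The step drawn here, read from left to right, is a 1,3-dipolar cycloaddition of a nitrile sulfide to an alkyne. Partner A is `C[C:6]#[N+:4][S-:1]`, which bears S1, N4 and C6, and partner B is `[CH:7]#[C:2]c1ccc(C(C)=O)cc1`, which bears C2 and C7.

Now we read the drawing slowly. In partner A the carbon C6 carries a methyl group and is triple-bonded to N4, which bears the positive charge, and S1 at the other end bears the negative charge. In partner B the alkyne runs from C2 to the terminal C7, which carries a hydrogen. C2 sits on a benzene ring, and an acetyl group stands para to it on that ring. Two bonds form, C6-C7 and S1-C2. The product carries a five-membered ring that holds one sulfur, one nitrogen and three carbons.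

How high is the climb, from the structures alone? The forecaster reasoned that the acetyl group would lower the empty orbital of the alkyne. That orbital should pair well with the high-lying filled orbital on the sulfur of the dipole. The climb should therefore be lower than for an unactivated alkyne.

Where on the path does the transition state sit? The forecaster reasoned that nitrile sulfides were short-lived and strongly reactive. The forecaster assumed that the product would be strongly stabilised, and it reasoned that the step would run strongly downhill. Such a descent should push the transition state toward the reactant side, and it should be early.

And the two forming contacts? The forecaster expected C6-C7 to be the tighter contact and S1-C2 the looser one. S1-C2 should stay open because sulfur bonds would be intrinsically longer. The sulfur end should also be soft and polarizable, and it should be able to interact at long range.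

We turn to the calculation now and start where the eye starts, with the distances at the top of the path. The optimised structure has a C6-C7 distance of 2.23 Å at the transition state. The forecast of 2.30 Å for C6-C7 is 0.07 Å longer than the calculated value and counts as a hit. At the other end of the dipole the same structure has an S1-C2 distance of 2.97 Å. The forecast of 2.65 Å for S1-C2 is 0.32 Å shorter than the calculated value. Beside those we write a C6-C7 distance of 1.43 Å at the product end of the path and an S1-C2 distance of 1.74 Å.

Distances alone leave us wanting a second measure. Bond orders are Wiberg bond orders in the IAO basis and charges are IAO charges, at B3LYP-D3(BJ)/def2-SVP. How far have the bonds come? The two new bonds stand at a C6-C7 bond order of 0.25 at the transition state and an S1-C2 bond order of 0.15. What of the multiple bonds already drawn in each partner? Here we find a C6-N4 bond order of 2.21 and a C7-C2 bond order of 2.57. Let us now put these on a common scale, from one end of the path to the other. C6-C7 has made 20% of its change in bond order, and S1-C2 has made 13% of its change in bond order. The two forming bonds have made 17% of their change in bond order on average. Along the path S1-C2 lags behind C6-C7, and along the path the bonds change in one stage. On the look of this point of the path, the blind forecast that the transition state would be early holds: this is an early transition state.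

Has any charge moved between the partners by then? Partner A has given up 0.06 e of charge at the transition state, and partner B has taken up 0.06 e of charge at the transition state. On the sulfur atom we can follow it directly, with S1 with a charge of -0.15 e at the reactant end of the path and S1 with a charge of -0.01 e at the transition state. Among the frontier orbitals, the gap from the HOMO of partner A to the LUMO of partner B at B3LYP-D3(BJ)/def2-SVP, 3.6 eV, is smaller than the gap from the HOMO of partner B to the LUMO of partner A at B3LYP-D3(BJ)/def2-SVP, 6.7 eV.

Now we come to the energies, and we agree on our terms before writing any down. For the board, we take it that unless something else is named, an energy here is an electronic energy at ωB97M-V/def2-TZVP on geometries from B3LYP-D3(BJ)/def2-SVP in the gas phase, and a barrier is counted from the separated molecules. What does each partner pay to reach its shape at the top? Partner A asks for 10.7 kcal/mol of electronic energy to distort partner A into its transition-state shape at B3LYP-D3(BJ)/def2-SVP in the gas phase. Partner B asks for 6.2 kcal/mol of electronic energy to distort partner B into its transition-state shape at B3LYP-D3(BJ)/def2-SVP in the gas phase. Against these stands an electronic interaction energy of -11.0 kcal/mol between the two distorted partners at the transition state at B3LYP-D3(BJ)/def2-SVP in the gas phase.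

The step as a whole comes with a reaction energy in electronic energy between the separate, relaxed molecules of the two sides at ωB97M-V/def2-TZVP//B3LYP-D3(BJ)/def2-SVP in the gas phase that comes to -85.2 kcal/mol. That leaves the climb itself. The first value on the board is a 5.8 kcal/mol barrier in electronic energy above the separated molecules at B3LYP-D3(BJ)/def2-SVP in the gas phase. Beside it we write an 11.4 kcal/mol barrier in electronic energy above the separated molecules at ωB97M-V/def2-TZVP//B3LYP-D3(BJ)/def2-SVP in the gas phase. The blind forecast of 13.5 kcal/mol for the barrier in electronic energy above the separated molecules at ωB97M-V/def2-TZVP//B3LYP-D3(BJ)/def2-SVP in the gas phase lies 2.1 kcal/mol over the calculated value.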